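Right, what am I looking at? The step is `CCOC(=O)[C@H:1]1[CH2:3][CH:4]=[N:8]1>>CCOC(=O)/[CH:1]=[N:8]\[CH:4]=[CH2:3]`. I read the left side. The ring has four atoms. C1 carries the ethyl ester group and one hydrogen, and it is drawn as a stereocentre. C1 is bonded to C3 and to N8. C3 is a methylene group and links C1 to C4. C4 carries one hydrogen and is double-bonded to N8. The ring nitrogen is N8, and it carries no hydrogen. So the ester group stands on one of the two atoms of the bond that breaks.

Now the right side. There is no ring left. The chain runs from C1, still holding the ester group, through N8 and C4 to C3, a terminal methylene. C1 keeps its hydrogen. C4 keeps its hydrogen. C3 keeps both of its hydrogens. As drawn, from left to right, this step is a four-electron ring opening of a 1-azetine.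

Now the bonds. C3-C1 breaks, so the ring opens. C3-C4 rises to a double bond. N8-C1 rises to a double bond. C4-N8 drops to a single bond. I have the list. I still lack the height of the climb and the place of its top. I fix the terms for the energies: the level is B3LYP-D3(BJ)/def2-SVP in the gas phase and the energies are given in electronic energy, unless something else is named; a barrier is counted from the minimum at the reactant end of the path. I fix the terms for the bonds too: the charges are IAO charges and the bond orders are of Wiberg's kind, in the IAO basis.

I walk the path from the reactant end. C3-C1 is the bond I watch. At 26% of the stretch of the path in which the bonds change the electronic energy at B3LYP-D3(BJ)/def2-SVP in the gas phase is 23.9 kcal/mol above the minimum at the reactant end of the path, with C3-C1 at 1.93 Å (bond order 0.79).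

The top comes next. How high is it? The calculation finds a barrier in electronic energy above the minimum at the reactant end of the path at B3LYP-D3(BJ)/def2-SVP in the gas phase that comes to 31.2 kcal/mol. Beside it stands a barrier in electronic energy above the minimum at the reactant end of the path at ωB97M-V/def2-TZVP//B3LYP-D3(BJ)/def2-SVP in the gas phase that comes to 35.1 kcal/mol.

Where does the transition state lie? The transition state lies at 45% of the stretch of the path in which the bonds change. How far have the bond changes come at that point? Judged by how far the bond changes have come, the transition state is central. And where does C3-C1 reach its midpoint? C3-C1 is half changed at 47% of the stretch of the path in which the bonds change. How many stages does the change take? Along the path the bonds change in one stage.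

I go on along the path. C3-C1 is still my bond. At 96% of the stretch of the path in which the bonds change the electronic energy at B3LYP-D3(BJ)/def2-SVP in the gas phase is 7.1 kcal/mol above the minimum at the reactant end of the path, with C3-C1 at 2.62 Å (bond order 0.10). The point at 96% of that stretch is not the path's end: its energy stands 10.9 kcal/mol above the minimum at the product end of the path. The step has a reaction energy of -3.8 kcal/mol in electronic energy between the minima at the two ends of the path at B3LYP-D3(BJ)/def2-SVP in the gas phase.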